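Six atoms make up the ring at the saddle point of this step, `C/[C:6](O)=[C:1](/O)[CH:3](C)O.[CH2:9]=[CH2:4]>>C[C:6](O)([CH2:4][CH3:9])/[C:1](O)=[C:3](/C)O`: going round, C3, H3, C9, C4, C6, C1. Reading the drawing: C3 carries H3, a methyl group and a hydroxyl group; C1 carries a hydroxyl group and is double-bonded to C6, which carries a methyl group and a hydroxyl group; ethene supplies C4 and C9. Two bonds form, C4-C6 and C9-H3, and one breaks, C3-H3. C3-C1 rises to a double bond, while C1-C6 and C4-C9 each drop to a single bond. The product has an ethyl group on C6, with the former H3 now on its terminal carbon C9, and a double bond between C1 and C3.

Note on geometries: the saddle point and the minima on both sides were optimised at B3LYP-D3(BJ)/def2-SVP, and every other level here is a single point on those geometries. Open questions: how high is the barrier at the geometry's own level, what do the two single-point levels give, and how far apart do those numbers lie?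

The level is B3LYP-D3(BJ)/def2-SVP in the gas phase and the energies are given in electronic energy, unless something else is named; a barrier is counted from the separated molecules. The calculation gives a barrier in electronic energy above the separated molecules at B3LYP-D3(BJ)/def2-SVP in the gas phase that comes to 30.0 kcal/mol. One single point gives a barrier in electronic energy above the separated molecules at M06-2X/def2-TZVP//B3LYP-D3(BJ)/def2-SVP in the gas phase that comes to 38.8 kcal/mol. The next single point gives a barrier in electronic energy above the separated molecules at ωB97M-V/def2-TZVP//B3LYP-D3(BJ)/def2-SVP in the gas phase that comes to 39.7 kcal/mol.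

Now the shifts against the geometry's own level, taken in that same sequence of levels. In electronic energy in the gas phase, the change from B3LYP-D3(BJ)/def2-SVP to M06-2X/def2-TZVP//B3LYP-D3(BJ)/def2-SVP raises the barrier, counted from the separated molecules, by 8.7 kcal/mol. For the other single point, in electronic energy in the gas phase, the change from B3LYP-D3(BJ)/def2-SVP to ωB97M-V/def2-TZVP//B3LYP-D3(BJ)/def2-SVP raises the barrier, counted from the separated molecules, by 9.7 kcal/mol.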